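A: On seeing `CC[C@:2](CC(=O)C(F)(F)F)([CH2:8]C)[S@:4](C)=[O:6]>>CC/[C:2](CC(=O)C(F)(F)F)=[CH:8]\C.C[S:4][OH:6]`, the forecaster thought of a single cyclic motion that would need no outside base. The step drawn here, read from left to right, is a sulfoxide syn elimination. The forecaster reasoned that O6 would take H8 from C8 while C2-S4 would break.

B: What would decide the height of the climb?

A: The forecaster argued that the cost would lie in the cyclic arrangement itself. It also thought the substituents would matter through the new double bond and the departing sulfur group.

B: Which substituents are there to work with?

A: C2 carries two ethyl groups, the chain to the trifluoromethyl ketone, and the sulfur. C8 is the methylene carbon of one ethyl group, and H8 is one of its hydrogens.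

B: What did the forecaster make of that?

A: The forecaster thought the bond from sulfur to such a fully substituted carbon would already be weakened. It reasoned that the new trisubstituted alkene would be well stabilised. The ketone should act mostly through induction, with a small effect on the barrier. The forecaster judged that the departing sulfur fragment would bring no special activation. It concluded that these points would lead to one figure for the barrier.

B: And the transition state?

A: The forecaster pictured H8 roughly midway between C8 and O6, and it guessed a length for each of those two bonds. It reasoned that a step near thermoneutral or moderately exothermic would put the saddle point near the middle of the path.

B: How high is the climb in the calculation?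

A: Here the level is ωB97M-V/def2-TZVP//B3LYP-D3(BJ)/def2-SVP in the gas phase, energies are told in enthalpy and a barrier is measured from the minimum at the reactant end of the path, save where something else is named. For this step the climb comes out as a 27.6 kcal/mol barrier above the minimum at the reactant end of the path, in enthalpy at ωB97M-V/def2-TZVP//B3LYP-D3(BJ)/def2-SVP in the gas phase. The blind forecast of 27.0 kcal/mol for the barrier in enthalpy above the minimum at the reactant end of the path at ωB97M-V/def2-TZVP//B3LYP-D3(BJ)/def2-SVP in the gas phase proved 0.6 kcal/mol too low, which counts as a hit.

B: How do the two ends of the path compare?

A: The calculation has a reaction energy that comes to 5.5 kcal/mol between the minima at the two ends of the path, in enthalpy at ωB97M-V/def2-TZVP//B3LYP-D3(BJ)/def2-SVP in the gas phase. At this level and between these minima, the step lies further uphill than the forecaster's guess of near thermoneutral or moderately exothermic.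

B: Now the hydrogen, on the side of C8.

A: The optimised reactant has H8-C8 at 1.10 Å at the reactant end of the path, and the saddle point has H8-C8 at 1.29 Å at the transition state. The forecast of 1.36 Å for H8-C8 proved 0.07 Å too long, which counts as a hit.

B: And on the side of O6?

A: The product end has H8-O6 at 0.98 Å at the product end of the path, and the saddle point shows H8-O6 at 1.32 Å at the transition state. The forecast of 1.28 Å for H8-O6 proved 0.04 Å too short, which counts as a hit.

B: What about the bond to sulfur?

A: The reactant carries C2-S4 at 1.92 Å at the reactant end of the path, and the saddle point shows C2-S4 at 2.53 Å at the transition state. The charges are IAO charges and the bond orders are of Wiberg's kind, in the IAO basis, at B3LYP-D3(BJ)/def2-SVP.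

B: What charges do sulfur and oxygen carry?

A: The reactant has S4 with a charge of 1.00 e at the reactant end of the path and O6 with a charge of -0.87 e. The saddle point has S4 with a charge of 0.60 e at the transition state and O6 with a charge of -0.70 e.

B: And the link between C2 and C8?

A: The saddle point shows a bond order of 1.31 for C8-C2.

B: How far has each bond come there?

A: On the hydrogen's two bonds, H8-O6 stands at 45% of its change in bond order, and H8-C8 stands at 48% of its change in bond order. H8-C8 and H8-O6 are about equally far along at the transition state. On the sulfur side, C2-S4 stands at 56% of its change in bond order at the transition state. Across the step, the three forming and breaking bonds have made 50% of their change in bond order on average. The blind forecast that the transition state would be central holds: the saddle point is central.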